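Student: How close can somebody come to the barrier and the transition-state geometry of this cycloaddition when only the drawn structures are at hand?

Let us begin with what the forecaster could see. It had the two drawn molecules, the drawn product, the list of bonds that change, the shape words exo and s-cis, and the method to be used. It had no energy, no length, no bond order and no charge. The reaction is `C1[CH:5]=[CH:6][CH:4]=[CH:2]1.O=C/[CH:7]=[CH:8]/C(F)(F)F>>O=C[C@H:7]1[C@H:5]2C[C@H:2]([CH:4]=[CH:6]2)[C@@H:8]1C(F)(F)F`, and partner A is `[CH:6]1=[CH:5]C[CH:2]=[CH:4]1`, which bears C2, C4, C5 and C6, and partner B is `O=C/[CH:7]=[CH:8]/C(F)(F)F`, which bears C7 and C8. Reading the drawing, partner A is a five-membered ring with two double bonds and one methylene group. Partner B is an alkene with an aldehyde group on C7 and a trifluoromethyl group on C8. C5-C7 forms and C2-C8 forms, so the reacting atoms close a ring of six. C5-C6 drops to a single bond, C4-C2 drops to a single bond, C7-C8 drops to a single bond, and C6-C4 rises to a double bond.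

Now the reasoning toward the barrier. The forecaster reasoned that two electron-withdrawing groups on the alkene, set against an electron-rich cyclic diene already locked in the reactive shape, should give a favourable pairing of orbitals. It expected the exo arrangement to cost a small amount on top of that, and it expected the s-cis aldehyde to cost next to nothing.

Then the two forming bonds. The forecaster argued that the aldehyde alone should make C8 the more electrophilic carbon, which would make C2-C8 the shorter contact. It thought that the size of the trifluoromethyl group on C8 would push the diene terminus away, and that this group would also draw density from C7. The forecaster concluded that the two effects should roughly cancel, and it expected C5-C7 to be the slightly shorter of the pair. As for the position of the transition state, the forecaster reasoned that a strongly exothermic reaction with a low barrier should have long forming bonds and reactants that would be hardly distorted.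

Now to the calculation, starting with the geometry of the saddle point. The optimised structure has C5-C7 measuring 2.44 Å at the transition state. For this bond, the forecast of 2.22 Å for C5-C7 came out 0.22 Å too short. The other contact comes out with C2-C8 measuring 2.10 Å. The forecast of 2.32 Å for C2-C8 came out 0.22 Å too long.

How far have the bonds come at that point? A word on terms is needed: by bond order is meant the Wiberg bond order in the IAO basis, by charge the IAO charge, at B3LYP-D3(BJ)/def2-SVP. On that scale, C5-C7 has covered 27% of the way to its product bond order at the transition state, and C2-C8 has covered 44% of the way to its product bond order. Averaged over the pair, the two forming bonds have made 36% of their change in bond order on average. On where the saddle point lies along the path, the blind forecast that the transition state would be early holds: this is an early transition state.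

What remains is the height of the climb. The convention for energies is this: barriers are counted from the separated molecules; unless something else is named they are given in electronic energy, in the gas phase, at ωB97M-V/def2-TZVP//B3LYP-D3(BJ)/def2-SVP. The calculation finds an 8.5 kcal/mol barrier in electronic energy above the separated molecules at ωB97M-V/def2-TZVP//B3LYP-D3(BJ)/def2-SVP in the gas phase. Set against that number, the blind forecast of 14.5 kcal/mol for the barrier in electronic energy above the separated molecules at ωB97M-V/def2-TZVP//B3LYP-D3(BJ)/def2-SVP in the gas phase came out 6.0 kcal/mol too high.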